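The beta-lactone `O=[C:7]1[CH2:5][C@@:4](c2ccc(F)cc2)(C(F)(F)F)[O:8]1` is drawn with a four-membered ring. C4 bears the trifluoromethyl group and a para-fluorophenyl ring, and it is also bonded to the ring oxygen O8 and to the methylene carbon C5. C5 carries two hydrogens and links C4 to the carbonyl carbon C7. C7 holds the exocyclic oxygen and closes the ring through O8. The substituents of note therefore all sit on one ring carbon, C4, and its neighbour C5 has only hydrogens besides its ring bonds. The step under discussion is `O=[C:7]1[CH2:5][C@@:4](c2ccc(F)cc2)(C(F)(F)F)[O:8]1>>O=[C:7]=[CH2:5].Fc1ccc([C:4](C(F)(F)F)=[O:8])cc1`. The step drawn here, read from left to right, is a [2+2] cycloreversion of a beta-lactone to a ketene and a carbonyl compound. The bonds C5-C4 and O8-C7 break. C5-C7 rises to a double bond in the ketene, and C4-O8 rises to a double bond in the carbonyl compound. The ketene therefore holds C7 and C5, and the carbonyl compound holds C4 and O8 along with the aryl ring and the trifluoromethyl group.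

From these structures alone, a forecaster can reason some way toward the course of the step. The forecaster pictured one concerted fragmentation through a single saddle. It reasoned that breaking C5-C4 ahead of the other bond would place cationic character on C4, and it expected the trifluoromethyl group to oppose that. It thought the enolate-like charge on C5 would be only modestly held by the carbonyl group. Breaking O8-C7 ahead of the other bond would instead leave alkoxide character on O8, and the trifluoromethyl group should stabilize that by induction. C7 would then be an acylium-like centre on its way to the ketene geometry. The forecaster reasoned that the aryl group could tolerate either charge, so the trifluoromethyl group would tip the balance. It concluded that O8-C7 should stretch first and that C5-C4 should follow within the one stage. The forecaster argued that two sigma bonds would become two pi bonds, so the step should be endothermic overall. The transition state should then stand closer to the products than to the reactant. The forecaster reasoned that the electron-poor ketone fragment should lower the barrier somewhat, and it guessed a figure on that footing.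

The path itself can now be followed from the reactant end, once its conventions are fixed. Barriers are counted from the minimum at the reactant end of the path; unless something else is named they are given in electronic energy, in the gas phase, at B3LYP-D3(BJ)/def2-SVP. By bond order is meant the Wiberg bond order in the IAO basis, by charge the IAO charge.

How many stages does the path have? The blind forecast that the path would run in one stage holds: the path has a single stage. Where along it does the saddle stand? The transition state comes at 63% of the stretch of the path in which the bonds change. The atoms to watch at that saddle are those of the two breaking ring bonds, and at 63% of the stretch of the path in which the bonds change the electronic energy at B3LYP-D3(BJ)/def2-SVP in the gas phase is 52.3 kcal/mol above the minimum at the reactant end of the path, with C5-C4 at 2.29 Å (bond order 0.32), O8-C7 at 1.75 Å (0.46). The blind forecast that the transition state would be late holds: judged by how far the bond changes have come, the transition state is late.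

That saddle defines the height of the step. The calculation gives a barrier of 52.3 kcal/mol in electronic energy above the minimum at the reactant end of the path at B3LYP-D3(BJ)/def2-SVP in the gas phase, beside a barrier of 58.9 kcal/mol in electronic energy above the minimum at the reactant end of the path at ωB97M-V/def2-TZVP//B3LYP-D3(BJ)/def2-SVP in the gas phase. The blind forecast of 42.0 kcal/mol for the barrier in electronic energy above the minimum at the reactant end of the path at B3LYP-D3(BJ)/def2-SVP in the gas phase lies 10.3 kcal/mol under the calculated value.

Each of the two breaking ring bonds has a midpoint of its own on the path. C5-C4 reaches half of its change at 52% of the stretch of the path in which the bonds change, and O8-C7 reaches half of its change at 60% of that stretch. Turning to the sequence of the two ring bonds: the blind forecast that O8-C7 would change before C5-C4 along the path has the numbers leaning against it: they put C5-C4 ahead, though not by enough on every measure for a firm call.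

What is left of these two bonds past the saddle? Next comes a point where both can be read once more: at 96% of the stretch of the path in which the bonds change the electronic energy at B3LYP-D3(BJ)/def2-SVP in the gas phase is 38.7 kcal/mol above the minimum at the reactant end of the path, with C5-C4 at 2.58 Å (bond order 0.05), O8-C7 at 2.22 Å (0.07). The point at 96% of that stretch is not the path's end: its energy stands 14.5 kcal/mol above the minimum at the product end of the path. The step carries a reaction energy of 24.2 kcal/mol in electronic energy between the minima at the two ends of the path at B3LYP-D3(BJ)/def2-SVP in the gas phase.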